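Here is the molecule: `O=S(N1CCCCC1)(c1cc[c:1]([C:6]([NH:5][c:2]2nc(c[nH:4]2)-c2cc(ccc2C)C)=[O:8])cc1)=O`. Begin at the piperidine ring, whose nitrogen carries the sulfonyl group. That sulfonyl group sits on a benzene ring, and across that ring C1 holds the carbonyl carbon C6, which bears O8. C6 is bonded to N5, and N5 holds H5 and the imidazole carbon C2. In the imidazole, C2 stands between N4, which carries H4, and the other ring nitrogen, while the far side of the ring bears a second benzene ring with two methyl groups. The moving part is C6-N5. No bond forms or breaks: this is a rotation about the carbon-nitrogen bond of an N-aryl amide. In the form it leaves H5 stands on the side of O8, and in the form it reaches C2 does. The neural network potential OrbMol v2 supplied both geometries and energies.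

The forecaster took the starting form for the less favoured arrangement of a secondary amide, packed in between the two rings. It reasoned that the final form gained the usual amide preference and then a strong gas-phase hydrogen bond from the ring N4-H4 to O8, and it put the end well below the start. For the barrier it pictured the amide twisting until the link between nitrogen and carbonyl was broken. It judged that link already weakened, as the electron-rich imidazole competed for the nitrogen lone pair and the benzoyl group also conjugated with the carbonyl. The strained start sat higher, which shortened the climb, and a contact between H4 and O8 partly kept at the saddle would trim it further. At the top it saw the axis losing its partial double character and stretching.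

Now the calculation. Numbers mean gas-phase electronic energy, measured from the starting minimum. The climb tops out at a saddle point 16.7 kcal/mol above the start. One starting conformer stands behind the barrier. For the barrier the forecast was 13.0 kcal/mol, 3.7 kcal/mol too low. The step ends 3.0 kcal/mol below its start, which leaves a barrier of 19.7 kcal/mol for the way back. On end minus start the forecaster gave -9.0 kcal/mol, which is 6.0 kcal/mol too low.

Then the geometry along the path. C6-N5 runs from 1.39 Å in the form it leaves to 1.45 Å at the transition state and to 1.36 Å in the form it reaches. The guess for the axis at the transition state, 1.44 Å, proved 0.01 Å too short. H4···O8 reads 4.1 Å in the transition state, against 4.8 Å in the form it leaves and 2.1 Å in the form it reaches. The guess that this contact would be partly kept at the saddle did not hold on this path. The torsion O8-C6-N5-H5 is about -5° in the form it leaves, 77° at the saddle point and about -175° in the form it reaches. The torsion angle O8-C6-N5-C2 moves from about -155° in the form it leaves to -55° at the transition state and to about 0° in the form it reaches. At the transition state H5 and C2 straddle the carbonyl plane and lean toward O8. The sum of the three bond angles at N5 reads about 340° in the transition state, against 354° in the form it leaves and 360° in the form it reaches. A turn about C2-N5 comes with the motion, and the tilt about C2-N5, counted from flat, is about 40° in the form it leaves, about 50° in the transition structure and about 0° in the form it reaches. The potential approximates ωB97M-V with def2-TZVPD. On the benzoyl side, C6-C1 goes from 1.50 Å through 1.49 Å in the transition state to 1.50 Å. Just one of the two ways over the top was followed.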